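How high is the barrier when a hydrogen on a rhodium centre passes to a bound alkene? The drawing sets out the step: `[RhH2+:6]<-1<-2(<-[CH2:2]=[CH:4]2CS/C=C(/C)n2c(noc2=O)C(=O)c2ccc(Br)cc2)(<-[OH]C)<-[P:1](C)(c2ccccc2[P:3]1(C)C)C>>[RhH+:6]<-1(<-[P:1](C)(c2ccccc2[P:3]1(C)C)C)(<-[OH]C)[C@@H:4](CS/C=C(/C)n1c(onc1C(=O)c1ccc(cc1)Br)=O)[CH3:2]`. What happens here is a hydride shift from a cationic rhodium dihydride to the end carbon of a bound alkene. The ligands on Rh6 at the start include bis(dimethylphosphino)benzene and methanol. A neural network potential named OrbMol v2 yielded energies and structures. The system carries one positive charge overall, and no counterion was included.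

On the metal, P1 and P3 each carry methyl groups and sit on neighbouring carbons of a benzene ring, forming a chelate ring with Rh6. The methanol sits on Rh6 through its oxygen. Besides H6, Rh6 carries a second hydrogen, which stays in place through the step. The alkene holds the metal side-on through C2 and C4, and C2 is its end carbon, a methylene group. C4 bears a chain that runs through a further methylene group and a sulfur atom to an alkenyl unit with a methyl group, and that unit ends on a ring nitrogen of an oxadiazolone. The same ring carries a ketone, whose other side is a bromophenyl ring. At the finish, C4 sits on Rh6 as an alkyl carbon, drawn as a stereocentre, and C2 has become a methyl group.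

Which bonds change? C2-H6 forms while Rh6-H6 and Rh6-C2 turn into an agostic contact. Does the alkene have to turn before the hydrogen can travel? The alkene starts lined up with the bond from Rh6 to H6, so no turn is in the barrier. Does the new methyl group leave the metal altogether? Though it is not drawn, at the end H6 and C2 are still held by Rh6, an agostic contact. Were other arrangements around the metal tried? Forms with the ligands rearranged were not computed.

The distances at the outset, at the top and at the finish trace the motion. At the outset Rh6-H6 is 1.58 Å, at the top 1.62 Å, at the finish 1.86 Å. Rh6-C2 passes from 2.25 Å at the outset to 2.23 Å at the top and to 2.32 Å at the finish. C4-C2 comes to 1.42 Å at the top, against 1.37 Å at the outset and 1.50 Å at the finish. Rh6-C4 passes from 2.16 Å at the top to 2.07 Å at the finish. Within the chelate ring, at the outset Rh6-P3 is 2.36 Å, at the top 2.31 Å, at the finish 2.22 Å. Rh6-P1 goes from 2.25 Å through 2.30 Å at the top to 2.35 Å. C2-H6 is 1.18 Å at the finish. The saddle-point length of C2-H6 is left out, as the method fixes it less well.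

The energies come last. OrbMol v2 approximates ωB97M-V/def2-TZVPD, and a small network trained at that level on similar steps corrected its electronic energies. Zero-point energy is left out of the electronic energies, while a hydrogen moves in this step. The measure is gas-phase electronic energy, from the starting minimum. The path passes through a saddle point 3.1 kcal/mol above the start. A single starting conformer lies behind the barrier. Counted from the start, the final form is 3.1 kcal/mol lower, which leaves 6.2 kcal/mol for the reverse step.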